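Take this step, with its reacting atoms labelled: `FC(F)[N+:1]([B-:7](F)(F)[CH2:2][CH:8]=[CH2:4])=[CH2:6]>>FC(F)[N:1]([B:7](F)F)[CH2:6][CH2:4][CH:8]=[CH2:2]`. What sits on the reacting atoms on the left? N1 carries a difluoromethyl group, a formal plus charge and a double bond to C6, a methylene carbon. Next to it stands B7, with two fluorine atoms, a formal minus charge and an allyl group bound through C2; the double bond of that group is C4-C8, with C4 as its methylene end.

The step drawn here, read from left to right, is a transfer of the allyl group from boron to the imine carbon within the adduct of an allylborane with an imine, over a ring of six, giving an aminoborane.

What do you have on each side? On the left you have one molecule with boron and nitrogen bonded to each other. On the right you again have one molecule, now with no formal charges, in which N1 holds a chain of four carbons running C6, C4, C8, C2. Which bond is new on the product side? C4-C6 forms, between the methylene carbon of the former imine and the methylene end of the allyl group. Which bond is gone? C2-B7 breaks, and boron on the right carries no carbon. What becomes of the double bonds? N1-C6 drops to a single bond, C4-C8 drops to a single bond, and C8-C2 rises to a double bond. That leaves C2, the carbon that held boron, as the methylene end of the chain.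

The level is B3LYP-D3(BJ)/def2-SVP in the gas phase, for geometries and harmonic frequencies too; throughout this class one molecule becomes another; both reaction energies are taken between the reactant and the product, each at its lowest located minimum, the reactant side's energy being taken off the product side's; ideal gases, 1 atm for each species, 298.15 K: so the free energies are defined; the entropy term is the step's change of entropy times minus the temperature, and entropy that is lost gives that term a plus sign. This step's reaction energy is -35.8 kcal/mol in electronic energy and -33.0 kcal/mol in free energy: a correction of +2.8 kcal/mol. The entropy term alone comes to +0.8 kcal/mol: as many molecules leave as entered, and what changes is mostly vibration; the rest of the correction, +2.0 kcal/mol, is zero-point energy and thermal enthalpy. Leaving the class aside and counting all 17,607 computed steps in which one molecule becomes another, none larger than 26 non-hydrogen atoms, the median of the corrections is +0.1 kcal/mol and four in five fall between -1.6 kcal/mol and +3.1 kcal/mol; where no class is known, the rule by the count of molecules adds nothing to the electronic reaction energy; keep a margin of 3.0 kcal/mol. +1.5 kcal/mol is the median correction of 192 counted steps of this one class; four in five of them lie from +0.5 kcal/mol to +2.6 kcal/mol; this step lies over that range. With the class known, add 1.5 kcal/mol to a further step's electronic reaction energy to get the one in free energy, with a margin of 1.1 kcal/mol, the greatest distance from the median inside that range; at least four in five of the counted steps lie within it; a margin here is on the correction alone, not on the reaction energy's own accuracy; this class's margin exceeds half of its median correction (1.1 kcal/mol against 1.5 kcal/mol): four in five counted steps are corrected the same way, by anything from +0.5 kcal/mol to +2.6 kcal/mol, so the class's rule gives the sign rather than the amount. On this step the rule by the count of molecules adds nothing: -35.8 kcal/mol against -33.0 kcal/mol computed, 2.8 kcal/mol apart, inside the count's margin of 3.0 kcal/mol. Worked with the class's median, -35.8 kcal/mol plus 1.5 kcal/mol comes to -34.3 kcal/mol, which lies 1.3 kcal/mol from the computed -33.0 kcal/mol, outside the class's margin of 1.1 kcal/mol; on this step the class's rule is the closer of the two.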